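`O=[C:5]1[CH2:2][C:6](C2CC2)(C2CC2)[CH2:3]1`

Two cyclopropyl groups sit on C6, and the carbonyl oxygen sits on C5, the ring carbon straight across from C6, in the step as drawn: `O=[C:5]1[CH2:2][C:6](C2CC2)(C2CC2)[CH2:3]1>>O=[C:5]=[CH2:2].C1CC1[C:6](C1CC1)=[CH2:3]`. As drawn, from left to right, this step is a [2+2] cycloreversion of a cyclobutanone to a ketene and an alkene. The reactant is a ketone whose ring holds four carbons. C2 and C3 are the two methylene carbons of that ring, and each carries hydrogens alone beyond its ring bonds. C6 carries no hydrogen, its two remaining positions being taken by the cyclopropyl groups. Two bonds break, C2-C6 and C3-C5, and these two share no atom. The ring opens at both of them and comes apart into two separate molecules. One product is ketene, which takes up C5, its oxygen and C2. C2-C5 rises to a double bond, and C5 then has a double bond on each side, one to oxygen and one to C2. The other product is the alkene, which takes up C6 with both cyclopropyl groups and C3. C6-C3 rises to a double bond, and C3 ends up as a bare methylene end. Neither double bond joins atoms that were apart in the reactant: C2 and C5 are neighbours in the ring, and C6 and C3 are neighbours too.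

For both reaction energies the reactant side's energy is taken off the product side's: a difference between the separate, relaxed molecules of the two sides; throughout this class one molecule becomes two; the geometries, the harmonic frequencies and the energies all come from one level, B3LYP-D3(BJ)/def2-SVP in the gas phase. This step has an electronic reaction energy of 24.8 kcal/mol; with zero-point energy it stands at 20.5 kcal/mol: a correction of -4.3 kcal/mol. Zero-point energy is what vibrations hold even at absolute zero; where one molecule splits, some of its vibrations turn into translation and rotation of the two parts, which takes from the product side's zero-point energy. Class aside, over 8,144 computed steps in which one molecule becomes two, none larger than 24 non-hydrogen atoms, the middle one of the corrections is -3.8 kcal/mol; four in five stay between -5.0 kcal/mol and -2.4 kcal/mol; where no class is known, take 3.8 kcal/mol off the electronic reaction energy and keep a margin of 1.4 kcal/mol. In this one class 53 steps are counted: median correction -4.6 kcal/mol, four fifths of them between -5.0 kcal/mol and -4.4 kcal/mol; the step told here stands over that range. To estimate the reaction energy with zero-point energy of a further step of this class, take 4.6 kcal/mol off its electronic reaction energy and allow 0.4 kcal/mol, that range's farthest reach from its median; such a margin covers the correction alone and says nothing of how accurate either reaction energy is. Here the rule by the count of molecules yields 21.0 kcal/mol and the calculation 20.5 kcal/mol: a gap of 0.5 kcal/mol, inside that rule's margin of 1.4 kcal/mol. Worked with the class's median, 24.8 kcal/mol less 4.6 kcal/mol comes to 20.2 kcal/mol, 0.3 kcal/mol from the computed 20.5 kcal/mol, inside the class's margin of 0.4 kcal/mol; here the class's rule comes nearer; since the class's margin is the longer side of the class's range, a step beyond the end nearer the median can still lie inside that margin.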